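A: Start with `C[CH2:4][O:3][C:6](C)(O)[NH2:8]`. C6 carries four different things: a methyl group, a hydroxyl group, the amino nitrogen N8 and the ether oxygen O3. O3 leads on to C4, which bears a methyl group and the hydrogen H4. N8 bears H8.

B: And the products?

A: `[H]/[N:8]=[C:6](/C)O`, `C[CH:4]=[O:3]` and `[H][H]`. Three bonds break: C4-H4 breaks, C6-O3 breaks, N8-H8 breaks. One bond, H8-H4, forms. As drawn, C4-O3 rises to a double bond and C6-N8 rises to a double bond. The reacting atoms close a ring of six atoms at the transition state.

B: What would one say from the structures alone?

A: The forecaster reasoned that making a hydrogen molecule in this way should be costly, since two strong bonds to hydrogen would be given up while the new bond would still be long. It thought that the oxygen groups would ease this somewhat but expected a high barrier all the same.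

B: And the sequence?

A: The forecaster argued that the two hydrogens would have to travel toward each other, so N8-H8 should stretch before H8-H4 takes shape. It expected the heavy-atom bond to wait for the descent, with hydrogen motion ruling the top. From that the forecaster concluded that the transition state would be central and that the path would show two stages.

B: Then let us walk the path. Conventions, please.

A: For what comes next, energies are given in electronic energy at B3LYP-D3(BJ)/def2-SVP in the gas phase, unless something else is named, and a barrier is counted from the minimum at the reactant end of the path. Also, by bond order is meant the Wiberg bond order in the IAO basis, by charge the IAO charge.

B: Where do the four bonds stand a little way into the stretch? I would look at the ether bond on C6 and at the two hydrogens.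

A: In the calculation, at 25% of the stretch of the path in which the bonds change the electronic energy at B3LYP-D3(BJ)/def2-SVP in the gas phase is 28.4 kcal/mol above the minimum at the reactant end of the path, with H8-H4 at 1.71 Å (bond order 0.01), C4-H4 at 1.14 Å (0.91), C6-O3 at 1.96 Å (0.52), N8-H8 at 1.02 Å (0.89).

B: Which bond opens the sequence, then?

A: Along the path C6-O3 changes before H8-H4. Likewise along the path C6-O3 changes before C4-H4, and along the path C6-O3 changes before N8-H8.

B: How do the midpoints of the changes spread?

A: For the ether bond, C6-O3 is half changed at 36% of the stretch of the path in which the bonds change. For the carbon-bound hydrogen, C4-H4 is half changed at 65% of that stretch.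

B: What of the two hydrogens' own ordering?

A: The blind forecast that N8-H8 would change before H8-H4 along the path stays open: the calculation does not settle it.

B: Where on this stretch is the top?

A: The computed path says that the transition state lies at 68% of the stretch of the path in which the bonds change. On its position, the blind forecast that the transition state would be central does not hold: judged by how far the bond changes have come, the transition state is late. The forecast that the heavy-atom bond would wait for the descent does not hold either: C6-O3 is half changed well before the top.

B: Does the path break into parts?

A: As to the shape of the path, the forecast that the path would run in two stages does not hold: along the path the bonds change in one stage.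

B: How high is the top?

A: The path's own level yields a barrier in electronic energy above the minimum at the reactant end of the path at B3LYP-D3(BJ)/def2-SVP in the gas phase that comes to 56.0 kcal/mol. Beside it stands a barrier in electronic energy above the minimum at the reactant end of the path at ωB97M-V/def2-TZVP//B3LYP-D3(BJ)/def2-SVP in the gas phase that comes to 64.8 kcal/mol.

B: Against the estimate?

A: For the height, the blind forecast of 60.0 kcal/mol for the barrier in electronic energy above the minimum at the reactant end of the path at B3LYP-D3(BJ)/def2-SVP in the gas phase was 4.0 kcal/mol too high.

B: Finish at the product end. I want the hydrogen molecule and the distances from it to C4 and N8.

A: There, at 98% of the stretch of the path in which the bonds change the electronic energy at B3LYP-D3(BJ)/def2-SVP in the gas phase is 40.0 kcal/mol above the minimum at the reactant end of the path, with H8-H4 at 0.79 Å (bond order 0.87), C4-H4 at 2.20 Å (0.03), C6-O3 at 2.42 Å (0.02), N8-H8 at 1.82 Å (0.09).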